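A: The forecaster knew the structures, the bonds that change, the level and the medium, and no number of the calculation reached it.

B: What was drawn?

A: The step is `CCOC(=O)[C:2](=[O:1])[CH2:4][Si:7](C)(C)C>>CCOC(=O)[C:2]([O:1][Si:7](C)(C)C)=[CH2:4]`.

B: Read it for me.

A: In the reactant, Si7 carries three methyl groups and sits on the methylene carbon C4. C4 is joined to the carbonyl carbon C2, and C2 bears O1 and the ethyl ester group. In the product, Si7 sits on O1 and C4 is a methylene end. Si7-C4 breaks and Si7-O1 forms. C4-C2 rises to a double bond and C2-O1 drops to a single bond.

A: The step drawn here, read from left to right, is a 1,3-shift of a silyl group from carbon to oxygen.

B: What did the forecaster make of the barrier?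

A: The forecaster reasoned that silicon would tolerate expanded coordination reasonably well. It expected a cost all the same from stretching a strong silicon-carbon bond. The forecaster reasoned that the ester group on C2 would conjugate with the developing double bond between C2 and C4. That conjugation should lower the barrier somewhat.

B: And the two distances at the transition state?

A: The forecaster expected the silicon-carbon bond to be stretched there. It reasoned that the strong affinity of silicon for oxygen would leave the silicon-oxygen contact already developed.

B: And the look of the transition state?

A: The forecaster expected bond breaking and bond making to be roughly synchronous, and it concluded that the transition state would be central.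

B: Now the calculation. Start with the saddle point.

A: The saddle point carries a single imaginary frequency of 445i cm-1.

B: Which bonds carry that mode?

A: Of the stretching of the two forming and breaking bonds in the imaginary mode, Si7-O1 makes up 36%, and of the stretching of the two forming and breaking bonds in the imaginary mode, Si7-C4 makes up 64%.

B: Does anything lie between the two ends?

A: The path runs in one stage.

B: Take the bond that breaks.

A: The computed structures have Si7-C4 at 1.92 Å at the reactant end of the path and Si7-C4 at 2.31 Å at the transition state. The forecast of 2.25 Å for Si7-C4 came out 0.06 Å too short, which counts as a hit.

B: And the new contact?

A: The same saddle point has Si7-O1 at 2.04 Å. As for this distance, the forecast of 1.95 Å for Si7-O1 came out 0.09 Å too short, which counts as a hit.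

B: Where does that contact end up?

A: The path closes with Si7-O1 at 1.70 Å at the product end of the path.

B: How far have the bonds come at the saddle point?

A: In what follows, bond orders are Wiberg bond orders in the IAO basis and charges are IAO charges, at B3LYP-D3(BJ)/def2-SVP. The two bonds to silicon show a bond order of 0.37 for Si7-O1 at the transition state and a bond order of 0.35 for Si7-C4. The two bonds at C2 show a bond order of 1.40 for C4-C2 and a bond order of 1.39 for C2-O1. Si7-O1 has made 48% of its change in bond order, and Si7-C4 has made 57% of its change in bond order. On average the two forming and breaking bonds stand at 53% of their change in bond order. The blind forecast that the transition state would be central holds: this is a central transition state.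

B: What do the charges do along the way?

A: The calculation assigns -0.38 e on O1 at the reactant end of the path and -0.49 e on O1 at the transition state. For silicon the pair is 1.13 e on Si7 at the reactant end of the path and 1.20 e on Si7 at the transition state. The pair for carbon is -0.57 e on C4 at the reactant end of the path and -0.50 e on C4 at the transition state.

B: That leaves the energies.

A: From here on, energies are given in electronic energy at ωB97M-V/def2-TZVP//B3LYP-D3(BJ)/def2-SVP in the gas phase, unless something else is named, and a barrier is counted from the minimum at the reactant end of the path. The step has a -12.7 kcal/mol reaction energy in electronic energy between the minima at the two ends of the path at ωB97M-V/def2-TZVP//B3LYP-D3(BJ)/def2-SVP in the gas phase.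

B: How high is the climb?

A: The transition state stands at a 33.9 kcal/mol barrier in electronic energy above the minimum at the reactant end of the path at ωB97M-V/def2-TZVP//B3LYP-D3(BJ)/def2-SVP in the gas phase. The blind forecast of 29.0 kcal/mol for the barrier in electronic energy above the minimum at the reactant end of the path at ωB97M-V/def2-TZVP//B3LYP-D3(BJ)/def2-SVP in the gas phase came out 4.9 kcal/mol too low.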